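In `N#[C:7][CH2:3][C:5](=O)[O:4]N` the methylene carbon C3 stands between two groups: the cyano group, whose carbon is C7, and the carbonyl carbon C5. C5 carries its carbonyl oxygen and the ester oxygen O4, and O4 in turn carries an amino group.

What has to happen to reach `C=C=O` and `N#CON`? The whole change is `N#[C:7][CH2:3][C:5](=O)[O:4]N>>O=[C:5]=[CH2:3].N#[C:7][O:4]N`. The cyano carbon leaves the methylene carbon, so C3-C7 breaks. The ester oxygen leaves the carbonyl carbon, so C5-O4 breaks. Between the two departing atoms O4-C7 forms. C3-C5 rises to a double bond, and what remains of the acyl part is the ketene.

Which atoms take part at the saddle point? They are C3, C5, O4 and C7, and at the saddle point they form a ring of four atoms. The saddle point and the minima on both sides of it were optimised at B3LYP-D3(BJ)/def2-SVP in the gas phase; each of the other levels is a single point on those geometries.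

How high is the barrier of this exchange, and how does the number differ from level to level? A convention comes in here: energies are given in electronic energy at B3LYP-D3(BJ)/def2-SVP in the gas phase, unless something else is named, and a barrier is counted from the minimum at the reactant end of the path.

What does the change of level do to the barrier? In the calculation, going from B3LYP-D3(BJ)/def2-SVP to M06-2X/def2-TZVP//B3LYP-D3(BJ)/def2-SVP, in electronic energy in the gas phase, raises the barrier, counted from the minimum at the reactant end of the path, by 5.9 kcal/mol. For the third level, going from B3LYP-D3(BJ)/def2-SVP to ωB97M-V/def2-TZVP//B3LYP-D3(BJ)/def2-SVP, in electronic energy in the gas phase, raises the barrier, counted from the minimum at the reactant end of the path, by 5.1 kcal/mol.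

Which barriers stand behind these shifts? The geometry's own level yields a barrier of 85.1 kcal/mol in electronic energy above the minimum at the reactant end of the path at B3LYP-D3(BJ)/def2-SVP in the gas phase. The single points then give a barrier of 91.1 kcal/mol in electronic energy above the minimum at the reactant end of the path at M06-2X/def2-TZVP//B3LYP-D3(BJ)/def2-SVP in the gas phase. The remaining single points lead to a barrier of 90.2 kcal/mol in electronic energy above the minimum at the reactant end of the path at ωB97M-V/def2-TZVP//B3LYP-D3(BJ)/def2-SVP in the gas phase.

What separates the two ends of the path? Between the reactant and the pair of products the optimised minima show a 46.5 kcal/mol reaction energy in electronic energy between the minima at the two ends of the path at B3LYP-D3(BJ)/def2-SVP in the gas phase. Next comes a 46.7 kcal/mol reaction energy in electronic energy between the minima at the two ends of the path at M06-2X/def2-TZVP//B3LYP-D3(BJ)/def2-SVP in the gas phase. The series closes with a 47.6 kcal/mol reaction energy in electronic energy between the minima at the two ends of the path at ωB97M-V/def2-TZVP//B3LYP-D3(BJ)/def2-SVP in the gas phase.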